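`Fc1ccccc1[C:6]#[N+:8][S-:4].CS[C:3]#[CH:2]>>CS[c:3]1[c:6](-c2ccccc2F)[n:8][s:4][cH:2]1`

`Fc1ccccc1[C:6]#[N+:8][S-:4].FC(F)(F)[C:3]#[CH:2]>>Fc1ccccc1-[c:6]1[n:8][s:4][cH:2][c:3]1C(F)(F)F`

Taken from left to right as drawn, each of the two reactions is a 1,3-dipolar cycloaddition of a nitrile sulfide to an alkyne.

One thing differs between the two structures: the group on C3, a methylthio group in the methylthio member and a trifluoromethyl group in the trifluoromethyl member.

Left-hand side, both members: two separate molecules. One is the nitrile sulfide, with an ortho-fluorophenyl ring on C6, then the chain C6, N8, S4, a triple bond C6-N8, a formal plus on N8 and a formal minus on S4. The other is a terminal alkyne: triple bond C3-C2, hydrogen on C2, the varied group on C3. Right-hand side, both members: one molecule, a neutral five-membered ring of C3, C6, N8, S4 and C2.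

New on the right: the bonds C6-C3 and S4-C2. No atom pair is cut apart as drawn. The two triple bonds are gone: C6-N8 and C3-C2 each remain as bonds of the ring, and the two formal charges are gone as well.

Now the group. In the methylthio member it is joined to C3 through its sulfur, in the trifluoromethyl member through its carbon. On the left it sits on an alkyne carbon, C3, directly on an atom whose bonds change. On the right it sits on that same atom, now a ring carbon bonded to C6 and C2, so the new bond C6-C3 starts at the atom that carries it.

Two reaction energies within 1.0 kcal/mol of each other are too close to call; otherwise the more negative one is named as the lower; the reaction energies compared come from the single level B3LYP-D3(BJ)/def2-SVP, for the gas phase; a reaction energy is, for both members, the difference between the separate, relaxed molecules of the two sides, left-hand side subtracted from right-hand side; the same structures, optimised at B3LYP-D3(BJ)/def2-SVP, are used for both kinds of energy, and the harmonic frequencies come from that level; free energy is meant at 298.15 K, with each molecule as an ideal gas at 1 atm; where two molecules become one, the free motion of two is traded for vibration in one, and the entropy so lost puts the reaction energy in free energy above the electronic one. For the reaction energy in electronic energy the calculation returns -78.5 kcal/mol for the methylthio member and -84.1 kcal/mol for the trifluoromethyl member: the trifluoromethyl member is lower in reaction energy by 5.6 kcal/mol. The reaction energies in free energy are -60.4 kcal/mol (the methylthio member) and -66.3 kcal/mol (the trifluoromethyl member): a difference of 5.9 kcal/mol, and the trifluoromethyl member lies lower. The trifluoromethyl member's reaction energy less the methylthio member's equals the energy of an exchange on paper, in which the trifluoromethyl member's reaction runs forwards and the methylthio member's backwards. As the kind of energy changes, the methylthio member's reaction energy shifts by +18.1 kcal/mol, the trifluoromethyl member's by +17.8 kcal/mol: the difference goes from -5.6 kcal/mol to -5.9 kcal/mol, a change of 0.3 kcal/mol. In this class, where 434 pairs of 325 reactions are counted, this change of the kind of energy shifts a reaction energy by 17.2 kcal/mol and the difference within a pair by 0.4 kcal/mol, median sizes; in eight pairs out of ten the difference changes by at most 0.9 kcal/mol; of 229 pairs with a lower member in electronic energy, that member is still the lower in free energy in 205, the other one in none, and the call is too close in 24; the pairs counted for the class include this pair. If a further pair from the class is to be judged, the difference in electronic energy is kept as the estimate in free energy, with 0.9 kcal/mol either way covering eight cases out of ten; the lower member stays the lower in 205 of 229 pairs that can be ranked; a difference changes by 0.4 kcal/mol in the median, a reaction energy on its own shifts by 17.2 kcal/mol: at least twice as much; the accuracy of the harmonic treatment is not what these counts test. In this pair the difference changes by 0.3 kcal/mol, within the rule's 0.9 kcal/mol; the ranking is the same both times: the trifluoromethyl member lies lower in electronic energy and in free energy.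

How often such an estimate holds was counted on some computed cases of the class; for further cases it may hold less often.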